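Notes for later. Bonds to make and break, read off `[F:5][C:3][F:7].C[C:4]#[CH:1]>>C[C:4]1=[CH:1][C@:3]1([F:5])[F:7]`: C3-C1 and C3-C4 form, none breaks as drawn, and C1-C4 drops to a double bond.

The step drawn here, read from left to right, is an addition of a singlet carbene to an alkyne (a cyclopropene forms).

The left partner is a single carbon, C3, carrying two fluorines, F5 and F7. As drawn it has these two bonds and nothing else: no hydrogen, no other carbon, no formal charge. The right partner is propyne, a chain of three carbons. C1 is the terminal carbon of the triple bond and bears one hydrogen. C4 is the inner carbon of the triple bond and bears the methyl group. The methyl carbon has no label, and none of its bonds changes as drawn. C1-C4 is the one multiple bond in either molecule, and no formal charge is drawn on either side of the arrow.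

Now the bookkeeping. Both new bonds end on C3, and C3 goes from two bonds to four. C1 trades one of its three bonds to C4 for the bond to C3. C4 trades one of its three bonds to C1 for the bond to C3. The count stays at four bonds on each of these two carbons. F5 and F7 stay on C3, with F5-C3 and C3-F7 drawn as single bonds on both sides of the arrow. No hydrogen changes its carbon, and no atom leaves: two molecules go in, and one comes out.

The product is a cyclopropene. New in it is the three-membered ring of C1, C3 and C4, with C3 now bearing two ring carbons beside its two fluorines, C1 its hydrogen and C4 its methyl group.

Counted from the separated molecules; in this class two molecules meet at the saddle point; all at B3LYP-D3(BJ)/def2-SVP, geometries and harmonic frequencies too, as ideal gases at 298.15 K and 1 atm each. Added here are the changes in zero-point energy and thermal enthalpy and the entropy term, which is minus the temperature times the change in entropy. This reaction's barrier: 6.3 kcal/mol in electronic energy, 17.0 kcal/mol in free energy; the correction is +10.7 kcal/mol. By itself the entropy term is +10.3 kcal/mol: two molecules that moved freely are one unit at the saddle point, and that motion is now vibration. Over 35 counted reactions of the class: a median of +11.8 kcal/mol, +10.7 kcal/mol to +12.3 kcal/mol for four in five; here it lies at the lower end of that range. For a further reaction of the class: its electronic barrier plus 11.8 kcal/mol, margin 1.1 kcal/mol: enough in at least four of five counted reactions. For this reaction the sum is 18.1 kcal/mol, the computed barrier 17.0 kcal/mol: a gap of 1.1 kcal/mol, inside the margin. With the geometries unchanged, a better level, ωB97M-V/def2-TZVP, gives this step an electronic barrier of 13.5 kcal/mol.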